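Student: How high is the barrier for splitting carbon monoxide out of `CC1=CNC(=O)C1`, and how much does the number depend on the level that is named with it?

Tutor: Let us start with the drawing, `C[C:4]1=[CH:7][NH:8][C:9](=[O:1])[CH2:5]1`. The molecule is a ring of five atoms. C9 is the carbonyl carbon: it carries O1 and is held in the ring by two single bonds, one to the nitrogen N8 and one to the methylene carbon C5. N8 bears a hydrogen and is joined to C7, and C7 is doubly bonded to C4, the carbon that carries the methyl group. C4 in turn is bonded to C5.

Now look at the products, `[C-:9]#[O+:1]` and `[H]/[N:8]=[CH:7]/[C:4](=[CH2:5])C`. For C9 and O1 to leave as one small molecule, C9-C5 breaks and N8-C9 breaks. The four atoms that stay behind redistribute their bonds: C4-C5 rises to a double bond, C4-C7 drops to a single bond, and C7-N8 rises to a double bond; in the departing carbon monoxide, C9-O1 rises to a triple bond. The methyl group and the hydrogen on N8 stay where they are. At the saddle point, five of the six labelled atoms form a ring, and C9-O1 lies outside that ring.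

The saddle point and the minima on both sides were optimised at B3LYP-D3(BJ)/def2-SVP; every other level is a single point on those structures. Two questions are open. What does each level give for the climb? And how does each of them stand against the geometry's own level?

A convention comes before any energy: energies are given in electronic energy at B3LYP-D3(BJ)/def2-SVP in the gas phase, unless something else is named, and a barrier is counted from the minimum at the reactant end of the path. For this loss of carbon monoxide, the barrier in electronic energy above the minimum at the reactant end of the path in the gas phase, always with the saddle point and the minima on both sides as optimised at B3LYP-D3(BJ)/def2-SVP, comes to 63.9 kcal/mol at B3LYP-D3(BJ)/def2-SVP, 64.2 kcal/mol at B3LYP/def2-SVP, 64.3 kcal/mol at M06-2X/def2-TZVP and 64.7 kcal/mol at ωB97M-V/def2-TZVP.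

The reaction energy is the other quantity to ask about. The geometry's own level yields a 41.3 kcal/mol reaction energy in electronic energy between the minima at the two ends of the path at B3LYP-D3(BJ)/def2-SVP in the gas phase. The single point with the dispersion term left out has a 40.5 kcal/mol reaction energy in electronic energy between the minima at the two ends of the path at B3LYP/def2-SVP//B3LYP-D3(BJ)/def2-SVP in the gas phase. Next comes a 34.8 kcal/mol reaction energy in electronic energy between the minima at the two ends of the path at M06-2X/def2-TZVP//B3LYP-D3(BJ)/def2-SVP in the gas phase. The fourth level gives a 34.2 kcal/mol reaction energy in electronic energy between the minima at the two ends of the path at ωB97M-V/def2-TZVP//B3LYP-D3(BJ)/def2-SVP in the gas phase.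

Now the shifts of the barrier, in the same order of levels. In electronic energy in the gas phase, the change from B3LYP-D3(BJ)/def2-SVP to B3LYP/def2-SVP//B3LYP-D3(BJ)/def2-SVP moves the barrier, counted from the minimum at the reactant end of the path, by 0.3 kcal/mol, which counts as about the same. In electronic energy in the gas phase, the change from B3LYP-D3(BJ)/def2-SVP to M06-2X/def2-TZVP//B3LYP-D3(BJ)/def2-SVP moves the barrier, counted from the minimum at the reactant end of the path, by 0.4 kcal/mol, which counts as about the same. In electronic energy in the gas phase, the change from B3LYP-D3(BJ)/def2-SVP to ωB97M-V/def2-TZVP//B3LYP-D3(BJ)/def2-SVP moves the barrier, counted from the minimum at the reactant end of the path, by 0.8 kcal/mol, which counts as about the same.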